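`C/[CH:4]=[S+:9]/[O-:3].[CH:8]#[CH:6]`

Notes to self on this cycloaddition-type step. Two bonds have to be made: C4-C8 and O3-C6. As drawn, C4-S9 drops to a single bond, and C8-C6 goes from a triple bond to a double bond. S9-O3 is drawn as a single bond on both sides of the arrow.

The whole reaction is `C/[CH:4]=[S+:9]/[O-:3].[CH:8]#[CH:6]>>C[C@@H:4]1[S:9][O:3][CH:6]=[CH:8]1`. One partner is `C/[CH:4]=[S+:9]/[O-:3]`. Its C4 carries the methyl group and a hydrogen and is double-bonded to S9, and S9 carries O3. The formal charges are plus on S9 and minus on O3. The other partner is `[CH:8]#[CH:6]`, with one hydrogen on C8 and one on C6. The product is `C[C@@H:4]1[S:9][O:3][CH:6]=[CH:8]1`. Reading round its ring gives C4, S9, O3, C6, C8 and back to C4, which makes a ring of five atoms. The methyl group is still on C4, and the formal charges are gone. S9 ends with two single bonds, to C4 and to O3. O3 ends with two single bonds, to S9 and to C6.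

Bookkeeping: nothing leaves. Every atom of both partners ends up in the product, and the methyl carbon is the only carbon outside the ring. C4 and O3 are the two ends of the chain C4, S9, O3, and each of the two carbons of the triple bond gets one new partner at one of those ends.

What is open? Where on the path does the transition state lie, and how high is it? Do the two new bonds change together or one after the other? In how many stages do the bonds change?

Conventions for these notes: what follows is electronic energy at B3LYP-D3(BJ)/def2-SVP in the gas phase wherever nothing else is named, with each barrier counted from the complex of the two partners. Likewise, bond orders are Wiberg bond orders in the IAO basis.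

On the climb, the things to look at are the two distances C4-C8 and O3-C6, their bond orders, and the energy that goes with them. At 26% of the stretch of the path in which the bonds change the electronic energy at B3LYP-D3(BJ)/def2-SVP in the gas phase is 17.6 kcal/mol above the complex of the two partners, with C4-C8 at 2.30 Å (bond order 0.23), O3-C6 at 2.27 Å (0.19).

The next stop is the saddle point itself. The transition state lies at 36% of the stretch of the path in which the bonds change, and judged by how far the bond changes have come, the transition state is early. The height of that saddle point comes out as a barrier of 18.9 kcal/mol in electronic energy above the complex of the two partners at B3LYP-D3(BJ)/def2-SVP in the gas phase. Beside it stands a barrier of 25.5 kcal/mol in electronic energy above the complex of the two partners at ωB97M-V/def2-TZVP//B3LYP-D3(BJ)/def2-SVP in the gas phase.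

Now the two new bonds, each on its own. C4-C8 is half changed at 45% of the stretch of the path in which the bonds change, and O3-C6 is half changed at 54% of that stretch. On the question of stages, along the path the bonds change in one stage.

On the product side of the saddle point, the same two distances are worth another look, along with the energy there. At 73% of the stretch of the path in which the bonds change the electronic energy at B3LYP-D3(BJ)/def2-SVP in the gas phase is 10.2 kcal/mol below the complex of the two partners, with C4-C8 at 1.77 Å (bond order 0.87), O3-C6 at 1.78 Å (0.79).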